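`CCC(=O)[C@:9]1(C)[CH:7]=[CH:5][CH2:8]1`

C9-C8, C9-C7, C5-C8 and C7-C5 are the bonds to track in `CCC(=O)[C@:9]1(C)[CH:7]=[CH:5][CH2:8]1>>CCC(=O)/[C:9](C)=[CH:7]\[CH:5]=[CH2:8]`. As drawn, from left to right, this step is an electrocyclic ring opening of a cyclobutene. The reactant is a cyclobutene: a four-membered carbon ring made of C9, C7, C5 and C8, with its one ring double bond between C7 and C5. C9 is the quaternary ring carbon. Besides its ring neighbours C7 and C8, it bears a methyl group and a propanoyl group, and the carbonyl carbon of that group is bonded directly to C9. As drawn, C9 is also a stereocentre. C7 and C5 are the two alkene carbons, and each bears one hydrogen. C8 is the ring methylene, bonded to C5 and C9 and bearing two hydrogens. The carbonyl group, the ethyl end of the propanoyl chain and the methyl group carry no labels, and none of their bonds changes. Every hydrogen stays on its carbon.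

One bond is lost outright: C9-C8 breaks, and that opens the ring. No new connection between two atoms appears anywhere. The other three changes lie along the chain that remains: C9-C7 rises to a double bond, C5-C8 rises to a double bond, and C7-C5 drops to a single bond. The product is an open-chain dienyl ketone with new double bonds at C9-C7 and C5-C8. C8 is now a terminal methylene, and C9 is an alkene carbon bearing the methyl and propanoyl groups, with the stereocentre gone. As drawn, the propanoyl group and C5 are cis across C9-C7.

Counted from the reactant at its lowest located minimum; in this class one molecule passes through the saddle point; all at B3LYP-D3(BJ)/def2-SVP in the gas phase, the geometries and harmonic frequencies too. Added here is the change in zero-point energy, the energy that a molecule's vibrations keep even at absolute zero. A correction of -1.7 kcal/mol leads from 27.1 kcal/mol in electronic energy to 25.4 kcal/mol with zero-point energy. 208 reactions of the class are counted: their median correction is -1.8 kcal/mol, and four of five run from -2.1 kcal/mol to -1.6 kcal/mol. For a further reaction of the class: its electronic barrier less 1.8 kcal/mol, margin 0.3 kcal/mol: enough in at least four of five counted reactions. 27.1 kcal/mol less 1.8 kcal/mol leaves 25.3 kcal/mol; computed: 25.4 kcal/mol; the gap, 0.1 kcal/mol, lies inside the margin.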